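The forecaster could see the structures of this step, the bonds that change, the level and the medium. It could not see any number of the calculation: no energy, no length, no bond order. The step as drawn is `COC(=O)[C:8]1=[C:4](c2ccccc2Cl)[N:9](C)[C:7](=[O:1])[C:2]1=[O:5]>>COC(=O)[C:8](/[C:4](c1ccccc1Cl)=[N:9]/C)=[C:2]=[O:5].[C-:7]#[O+:1]`.

The step drawn here, read from left to right, is a loss of carbon monoxide from a pyrrole-2,3-dione to an imidoylketene.

What can be read off the drawing? The ring of the reactant has five atoms. Going round it, C8 is joined to C4, C4 to N9, N9 to C7, C7 to C2 and C2 back to C8. C8 bears the ester group, C4 the chlorophenyl group and N9 a methyl group, while C7 and C2 carry the carbonyl oxygens O1 and O5. N9-C7 and C7-C2 break, so C7 departs with O1 as carbon monoxide. In the open chain, N9-C4 rises to a double bond, C2-C8 rises to a double bond and C8-C4 drops to a single bond, while in the carbon monoxide C7-O1 rises to a triple bond.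

How would the two breaking bonds look at the transition state? The forecaster reasoned that the nitrogen lone pair donates into C7, and that N9-C7 should therefore have partial double-bond character and resist stretching. It expected this bond to stay comparatively short. The forecaster argued that C7-C2 joins two carbonyl carbons and is already weak and electron-poor. It expected that bond to be much further broken, with ketene character at C2 largely developed.

How high would the barrier be? The forecaster reasoned that the climb would have to pay for cleaving two strong bonds, one of them amide-like.

Where would the transition state stand? The forecaster judged that one bond far advanced and the other moderately stretched would place it at about the midpoint of the overall geometric change, and it concluded that the transition state would be central.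

Now the calculation, and its path as a whole. The path has a single stage, and its saddle point has a single imaginary frequency of 219i cm-1.

What are the lengths of the two breaking bonds? For the bond from the ring nitrogen, the optimised structures have N9-C7 at 1.40 Å at the reactant end of the path and N9-C7 at 2.09 Å at the transition state. The forecast of 1.72 Å for N9-C7 came out 0.37 Å too short.

The bond between the two carbonyl carbons comes next, with C7-C2 at 1.57 Å at the reactant end of the path and C7-C2 at 2.27 Å at the transition state. For this second distance, the forecast of 2.20 Å for C7-C2 came out 0.07 Å too short, which counts as a hit.

How is the stretching shared in the motion across the saddle point? N9-C7 makes up 40% of the stretching of the two breaking bonds in the imaginary mode, and C7-C2 makes up 60% of the stretching of the two breaking bonds in the imaginary mode.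

How high is the climb? The level is ωB97M-V/def2-TZVP//B3LYP-D3(BJ)/def2-SVP in the gas phase and the energies are given in electronic energy, unless something else is named; a barrier is counted from the minimum at the reactant end of the path. In the calculation, keeping the structures of the saddle point and of the minima on both sides as B3LYP-D3(BJ)/def2-SVP gave them, the barrier in electronic energy above the minimum at the reactant end of the path in the gas phase is 45.7 kcal/mol at B3LYP-D3(BJ)/def2-SVP, 43.9 kcal/mol at B3LYP/6-31G(d), 42.9 kcal/mol at M06-2X/def2-TZVP, 47.1 kcal/mol at ωB97X-D/def2-TZVP and 43.1 kcal/mol at ωB97M-V/def2-TZVP. The blind forecast of 38.0 kcal/mol for the barrier in electronic energy above the minimum at the reactant end of the path at ωB97M-V/def2-TZVP//B3LYP-D3(BJ)/def2-SVP in the gas phase came out 5.1 kcal/mol too low.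

How do the two ends of the path compare? The calculation gives a reaction energy of 26.0 kcal/mol in electronic energy between the minima at the two ends of the path at ωB97M-V/def2-TZVP//B3LYP-D3(BJ)/def2-SVP in the gas phase.

What does a surrounding continuum do to the climb? Going from the gas phase to the SMD (solvation model based on density) continuum model of toluene at B3LYP-D3(BJ)/def2-SVP, in electronic energy, raises the barrier, counted from the reactant at its lowest located minimum, by 4.4 kcal/mol. In the same way, going from the gas phase to the SMD (solvation model based on density) continuum model of acetonitrile at B3LYP-D3(BJ)/def2-SVP, in electronic energy, raises the barrier, counted from the reactant at its lowest located minimum, by 6.8 kcal/mol.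

How far have the bonds come at the saddle point? By bond order is meant the Wiberg bond order in the IAO basis, by charge the IAO charge, at B3LYP-D3(BJ)/def2-SVP. The charges come in pairs, one from each structure. The calculation has -0.14 e on N9 at the reactant end of the path and -0.22 e on N9 at the transition state. The departing carbon carries 0.38 e on C7 at the reactant end of the path and 0.18 e on C7 at the transition state. The carbon of the ketene end carries 0.31 e on C2 at the reactant end of the path and 0.46 e on C2 at the transition state.

The bond orders come next. The bond order of C7-C2 at the transition state, 0.24, is smaller than that of N9-C7, 0.31. In the chain the saddle point has a bond order of 1.71 for N9-C4 at the transition state, a bond order of 1.41 for C2-C8 and a bond order of 1.10 for C8-C4. The two carbonyl groups show a bond order of 2.33 for C7-O1 and a bond order of 2.05 for C2-O5.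

N9-C7 has covered 73% of the way to its product bond order, and C7-C2 has covered 72% of the way to its product bond order. On average the two breaking bonds stand at 73% of their change in bond order, with a synchronicity of 1.00 at the transition state. The two bonds are thus more evenly broken than in the forecast, which had C7-C2 much further broken than N9-C7. On the position along the path, the blind forecast that the transition state would be central does not hold: the transition state is late.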